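In the first molecule, `CO[c:3]1[cH:5][cH:4]o[cH:2]1`, the methoxy group stands on C3. C2 is bonded to C3 and to the ring oxygen. C5 is the other neighbour of C3, and C4 joins C5 to the ring oxygen. C2 and C4 each bear one hydrogen and no other group, and of these two carbons C2 alone stands next to the carbon with the methoxy group. The second molecule, `C1CC1[CH:7]=[O:9]`, has its cyclopropyl group on C7, the aldehyde carbon, and O9 is the aldehyde oxygen.

The furan ring offers C2 and C4 as ends for new bonds, and the aldehyde offers C7 and O9. Two bonds form, and the ends can pair in two ways. On the two meta paths, of which the endo one is `CO[c:3]1[cH:5][cH:4]o[cH:2]1.C1CC1[CH:7]=[O:9]>>CO[C:3]1=[CH:5][C@H:4]2O[C@@H:2]1[C@@H:7](C1CC1)[O:9]2`, C2-C7 and C4-O9 form. On the two para paths, of which the endo one is `CO[c:3]1[cH:5][cH:4]o[cH:2]1.C1CC1[CH:7]=[O:9]>>CO[C:3]1=[CH:5][C@H:4]2O[C@@H:2]1[O:9][C@H:7]2C1CC1`, C4-C7 and C2-O9 form. With either pairing, C3-C5 rises to a double bond, and C2-C3, C4-C5 and C7-O9 drop to single bonds. Each pairing comes in an endo and an exo form, and the names go with the drawn products: `COC1=C[C@@H]2O[C@H](C3CC3)[C@H]1O2` for endo meta, `COC1=C[C@H]2O[C@@H]1[C@H](C1CC1)O2` for exo meta, `COC1=C[C@H]2O[C@@H]1O[C@H]2C1CC1` for endo para and `COC1=C[C@H]2O[C@@H]1O[C@@H]2C1CC1` for exo para. In each transition state the reacting atoms form a ring of six atoms.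

The bond orders are of Wiberg's kind, in the IAO basis and the charges are IAO charges, at B3LYP-D3(BJ)/def2-SVP. Does the pairing of the ends separate the barriers? Does the endo or exo name separate them? How far apart do the two new bonds stand at each transition state?

On the meta side, the optimised structures have C2-C7 at 1.85 Å and C4-O9 at 2.04 Å at the transition state of the endo meta path, and C2-C7 at 1.83 Å and C4-O9 at 2.07 Å at the transition state of the exo meta path. On the para side, the computed distances are C4-C7 at 1.86 Å and C2-O9 at 2.01 Å at the transition state of the endo para path, and C4-C7 at 1.86 Å and C2-O9 at 2.01 Å at the transition state of the exo para path.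

What follows is electronic energy at ωB97M-V/def2-TZVP on geometries from B3LYP-D3(BJ)/def2-SVP in the gas phase wherever nothing else is named, with each barrier counted from the separated molecules. Across the four paths, in rising order of the barrier in electronic energy above the separated molecules at ωB97M-V/def2-TZVP//B3LYP-D3(BJ)/def2-SVP in the gas phase: the endo meta path, 22.5 kcal/mol, and the exo meta path, 22.7 kcal/mol, about the same; the endo para path, 27.8 kcal/mol, and the exo para path, 28.0 kcal/mol, about the same. Within the meta pair, the barrier in electronic energy above the separated molecules at ωB97M-V/def2-TZVP//B3LYP-D3(BJ)/def2-SVP in the gas phase of the endo meta path and that of the exo meta path lie 0.2 kcal/mol apart, which counts as about the same. The endo meta path and the exo meta path lie too close to name a winner. Set beside the first of the para paths, the barrier in electronic energy above the separated molecules at ωB97M-V/def2-TZVP//B3LYP-D3(BJ)/def2-SVP in the gas phase of the endo meta path lies 5.3 kcal/mol below that of the endo para path. Set beside the second, the barrier in electronic energy above the separated molecules at ωB97M-V/def2-TZVP//B3LYP-D3(BJ)/def2-SVP in the gas phase of the endo meta path lies 5.5 kcal/mol below that of the exo para path. The series spans a range of 5.5 kcal/mol between the lowest and the highest value of the barrier in electronic energy above the separated molecules at ωB97M-V/def2-TZVP//B3LYP-D3(BJ)/def2-SVP in the gas phase in the series.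

Which of the two new bonds has come further? On the meta side, C2-C7 is further along than C4-O9 at the transition state of the endo meta path, and C2-C7 is further along than C4-O9 at the transition state of the exo meta path. On the para side, at the transition state of the endo para path, C4-C7 is further along than C2-O9. As for the place of the saddle point along the path, the transition state is central in all four paths.

Where does the charge sit at these saddle points? The furan carbon that takes O9 carries 0.18 e on C4 at the transition state of the endo meta path and 0.18 e on C4 at the transition state of the exo meta path. On the para paths that carbon is C2, with 0.13 e on C2 at the transition state of the endo para path and 0.13 e on C2 at the transition state of the exo para path. O9 itself holds -0.51 e on O9 at the transition state of the endo meta path and -0.52 e on O9 at the transition state of the exo meta path. On the para paths O9 holds -0.49 e on O9 at the transition state of the endo para path and -0.50 e on O9 at the transition state of the exo para path.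

Turning from the saddle points to the products, in rising order of the reaction energy in electronic energy between the separate, relaxed molecules of the two sides at ωB97M-V/def2-TZVP//B3LYP-D3(BJ)/def2-SVP in the gas phase: the endo meta path, -1.8 kcal/mol, and the exo meta path, -1.5 kcal/mol, and the endo para path, -0.9 kcal/mol, and the exo para path, -0.8 kcal/mol, about the same.

The geometries come with barriers of their own. The calculation gives a barrier of 21.6 kcal/mol in electronic energy above the separated molecules at B3LYP-D3(BJ)/def2-SVP in the gas phase on the endo meta path. Beside it stands a barrier of 22.0 kcal/mol in electronic energy above the separated molecules at B3LYP-D3(BJ)/def2-SVP in the gas phase on the exo meta path. The para pair has a barrier of 26.7 kcal/mol in electronic energy above the separated molecules at B3LYP-D3(BJ)/def2-SVP in the gas phase on the endo para path. Next comes a barrier of 26.9 kcal/mol in electronic energy above the separated molecules at B3LYP-D3(BJ)/def2-SVP in the gas phase on the exo para path.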